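`[C-:8]#[O+:4].[H]/N=[C:9](\C(=O)O)[CH:7](C)C`

Notes to self on the carbon monoxide insertion. The bonds that change as drawn: C7-C8 forms, C8-C9 forms, and C7-C9 breaks. The reaction as drawn is `[C-:8]#[O+:4].[H]/N=[C:9](\C(=O)O)[CH:7](C)C>>[H]/N=[C:9](\C(=O)O)[C:8](=[O:4])[CH:7](C)C`.

Reading the structures. Carbon monoxide, `[C-:8]#[O+:4]`, has C8 as its carbon and O4 as its oxygen. The partner is the imine `[H]/N=[C:9](\C(=O)O)[CH:7](C)C`. C9 is the imine carbon; it carries the nitrogen, the carboxylic acid group and C7. C7 is the isopropyl carbon with its two methyl groups and one hydrogen. In the product `[H]/N=[C:9](\C(=O)O)[C:8](=[O:4])[CH:7](C)C`, C8 sits between C7 and C9 as a ketone carbon, still attached to O4. So the single carbon atom C8 has to bind both ends of a bond that is opened, and C7, C8 and C9 make up a three-membered ring at the transition state, with O4 outside that ring.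

Questions I want answered while walking along the path. Which of the two new bonds to C8 changes first? Where does the opening of the old carbon-carbon bond come relative to them? Where on the path does the transition state lie? How high is the barrier?

Conventions, so I do not mix things up when I reread this: by bond order is meant the Wiberg bond order in the IAO basis, by charge the IAO charge. For the energies, the level is B3LYP-D3(BJ)/def2-SVP in the gas phase and the energies are given in electronic energy, unless something else is named; a barrier is counted from the complex of the two partners.

The place to start looking is the triangle of the three carbons, near the reactant end of the stretch. What matters there is how close C8 stands to each of its two future neighbours, and what state the old bond is in. In the calculation, at 24% of the stretch of the path in which the bonds change the electronic energy at B3LYP-D3(BJ)/def2-SVP in the gas phase is 44.4 kcal/mol above the complex of the two partners, with C7-C8 at 2.46 Å (bond order 0.06), C8-C9 at 1.77 Å (0.50), C7-C9 at 1.65 Å (0.85).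

Next question: where is the top? The computed path says that the transition state comes at 52% of the stretch of the path in which the bonds change. Looking at the same three contacts at that place, at 52% of the stretch of the path in which the bonds change the electronic energy at B3LYP-D3(BJ)/def2-SVP in the gas phase is 66.4 kcal/mol above the complex of the two partners, with C7-C8 at 2.39 Å (bond order 0.23), C8-C9 at 1.45 Å (1.06), C7-C9 at 2.11 Å (0.34). Reading the position from the bonds themselves, judged by how far the bond changes have come, the transition state is late.

The climb to that point comes out as a barrier of 66.4 kcal/mol in electronic energy above the complex of the two partners at B3LYP-D3(BJ)/def2-SVP in the gas phase. A single-point energy on the same geometries yields a barrier of 76.5 kcal/mol in electronic energy above the complex of the two partners at ωB97M-V/def2-TZVP//B3LYP-D3(BJ)/def2-SVP in the gas phase.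

Past the top, the contact to watch is the one between the isopropyl carbon and the carbonyl carbon, along with whatever remains between the isopropyl carbon and the imine carbon. On the product side, at 75% of the stretch of the path in which the bonds change the electronic energy at B3LYP-D3(BJ)/def2-SVP in the gas phase is 51.0 kcal/mol above the complex of the two partners, with C7-C8 at 2.15 Å (bond order 0.46), C8-C9 at 1.42 Å (1.09), C7-C9 at 2.37 Å (0.11).

Now the sequence question, taken pair by pair. For the two new bonds to C8, along the path C8-C9 changes before C7-C8. For the new bond at the imine carbon against the old bond, along the path C8-C9 changes before C7-C9. For the old bond against the new bond at the isopropyl carbon, along the path C7-C8 lags behind C7-C9.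

Last thing to note is whether this sequence splits the path into separate parts: along the path the bonds change in one stage.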